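Of the six reacting carbons in `FC(F)(F)O[C:9](/[CH:1]=[CH:6]/CCCC[CH:5]=[CH2:8])=[CH2:3]>>FC(F)(F)O[C:9]1=[CH:1][C@H:6]2CCCC[C@H:5]2[CH2:8][CH2:3]1`, C9 alone carries a substituent bound through a heteroatom: a trifluoromethoxy group, attached by its oxygen. As drawn, from left to right, this step is an intramolecular Diels-Alder reaction. The reactant is an open-chain triene with no ring. C3 is a methylene end doubly bonded to C9, and C9 is singly bonded to C1, which is doubly bonded to C6, so the four atoms C3, C9, C1 and C6 make up a conjugated diene. C1 and C6 each bear one hydrogen. C6 also carries a tether of four methylene groups, and the other end of that tether is attached to C5. C5 bears one hydrogen and is doubly bonded to C8, a methylene end, so the alkene C5-C8 is the partner of the diene in the same molecule. Two new bonds form, C6-C5 and C3-C8. C1-C9 rises to a double bond. C6-C1 drops to a single bond, C9-C3 drops to a single bond, and C5-C8 drops to a single bond. The product holds a new six-membered ring made of C9, C1, C6, C5, C8 and C3, and the tether closes a second six-membered ring, fused to the new one at the C6-C5 bond. The trifluoromethoxy group now stands on an alkene carbon, C6 and C5 are stereocentres with one hydrogen each, and C3 and C8 are methylene groups. On geometries from B3LYP-D3(BJ)/def2-SVP throughout: electronic energies in the gas phase, with barriers from the reactant at its lowest located minimum. At B3LYP-D3(BJ)/def2-SVP this step's barrier is 18.3 kcal/mol, at B3LYP-D3(BJ)/def2-TZVP 22.8 kcal/mol: a move by +4.5 kcal/mol. Over 329 steps of the class, computed alike, that change has a median of +2.9 kcal/mol; its middle eight tenths run from +1.6 kcal/mol to +4.2 kcal/mol: this step lies over the upper end of that span. The barrier at B3LYP-D3(BJ)/def2-SVP with the class's median added came within 1.3 kcal/mol of the barrier at B3LYP-D3(BJ)/def2-TZVP in eight of ten or more of these steps: allow for as much on a next step of the class. This step's own sum, 21.2 kcal/mol, misses its barrier at B3LYP-D3(BJ)/def2-TZVP by 1.6 kcal/mol: more than the allowance.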